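`F/[CH:3]=[CH:9]/[CH:8]=[CH2:1].CC(C)[CH:7]=[O:5]>>CC(C)[C@H:7]1[C@@H:3](F)[CH:9]=[CH:8][CH2:1][O:5]1`

`[CH2:3]=[CH:9][CH:8]=[CH2:1].CC(C)[CH:7]=[O:5]>>CC(C)[C@H:7]1[CH2:3][CH:9]=[CH:8][CH2:1][O:5]1`

The pair shown is made of two reactions of a single class: each time, from left to right as drawn, a hetero-Diels-Alder reaction of a diene with a heterodienophile.

One atom tells the two reactions apart: C3 of the diene bears a fluorine in the fluoro member and a hydrogen in the hydrogen member. On the left-hand side of the fluoro member stand fluorobutadiene, with the fluorine-bearing C3 at one end of its chain and the methylene carbon C1 at the other, and isobutyraldehyde, whose carbonyl group is C7 and O5. The left-hand side of the hydrogen member has plain butadiene in place of the fluorinated diene, so C3 is a methylene end there, beside the same aldehyde. On the right-hand side of each member stands one molecule, a six-membered ring of O5, C1, C8, C9, C3 and C7 with the isopropyl group on C7. The right-hand sides have two bonds that the left-hand sides lack: C3-C7 forms and C1-O5 forms. C7-O5, C3-C9 and C8-C1 each drop to a single bond, and C9-C8 rises to a double bond. The changed group stands directly on C3, an atom whose bonds change, on both sides of each reaction.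

Two reaction energies within 1.0 kcal/mol of each other are too close to call; otherwise the more negative one is named as the lower; right-hand side less left-hand side, taken between the separate, relaxed molecules of the two sides: that is either member's reaction energy; neither the level nor the medium changes: each number is a reaction energy at B3LYP-D3(BJ)/def2-SVP in the gas phase; the same structures, optimised at B3LYP-D3(BJ)/def2-SVP, are used for both kinds of energy, and the harmonic frequencies come from that level; free energy is meant at 298.15 K, with each molecule as an ideal gas at 1 atm; two molecules end as one in both reactions: translation and rotation are given up for vibration, a loss of entropy that the free energy counts and the electronic energy does not. The reaction energies in electronic energy are -25.4 kcal/mol (the fluoro member) and -25.9 kcal/mol (the hydrogen member); neither is named as the lower, since 0.5 kcal/mol is too close to call. For the reaction energy in free energy the calculation returns -5.8 kcal/mol for the fluoro member and -7.0 kcal/mol for the hydrogen member: the hydrogen member is lower in reaction energy by 1.2 kcal/mol. Subtracting the fluoro member's reaction energy from the hydrogen member's gives the energy of a formal exchange: the hydrogen member's reaction forwards, the fluoro member's backwards. The step from electronic energy to free energy changes the reaction energy of the fluoro member by +19.6 kcal/mol and that of the hydrogen member by +18.9 kcal/mol; the difference between the two changes by 0.7 kcal/mol, from -0.5 kcal/mol to -1.2 kcal/mol. The count for this class covers 479 pairs built from 470 reactions: a reaction energy shifts by 18.9 kcal/mol in the median, a difference by 0.3 kcal/mol (sizes only); eight in ten differences change by 0.7 kcal/mol at most; ranking is possible in electronic energy for 337 pairs: in free energy the ranking comes out the same in 317, opposite in none, too close to call in 20; the pairs counted for the class include this pair. If a pair is a new one of this class, carry the difference in electronic energy over unchanged; eight times out of ten the difference in free energy lies within 0.7 kcal/mol of that; in 317 of the 337 ranked pairs the lower member stays the same; a difference changes by 0.3 kcal/mol in the median, a reaction energy on its own shifts by 18.9 kcal/mol: at least twice as much; the accuracy of the harmonic treatment is not what these counts test. For this pair the rule is off by 0.7 kcal/mol, a miss within the 0.7 kcal/mol that covers eight pairs in ten; no ranking can be given in electronic energy; in free energy the hydrogen member is the lower.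

How often such an estimate holds was counted on some computed cases of the class; for further cases it may hold less often.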